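Question: which bonds change along the path of `C[N:7]([OH:3])[N:9](N)[CH3:5]>>C[N:7]([O-:3])[N:9]=[NH2+].[CH4:5]`, where does the transition state lie, and how high is the barrier?

Start with what the drawing shows. N7 and N9 are joined directly. N7 carries a methyl group and the oxygen O3, and O3 carries the hydrogen H3, so N7 bears a hydroxyl group. N9 carries an amino group and the methyl carbon C5. The reacting hydrogen and the reacting carbon therefore sit at the two ends of a chain that runs O3, N7, N9, C5. On the other side of the arrow, C5 and H3 have left together as methane. The remaining fragment is drawn with a formal negative charge on O3 and a formal positive charge on the terminal nitrogen, which is doubly bonded to N9. The methyl group on N7 takes no part. As drawn, C5-N9 breaks, O3-H3 breaks and C5-H3 forms. H3 bridges the two ends of the chain, so at the transition state the reacting atoms C5, N9, N7, O3 and H3 form a ring of five atoms.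

From these structures one would expect the difficulty to lie at C5. The forecaster reasoned that C5 would have to leave N9 as something carbanion-like in order to accept H3. To the forecaster, a saturated methyl carbon was a very poor base and a very poor leaving group. The forecaster thought that this would make the barrier costly. The forecaster expected the step as a whole to be uphill.

For the sequence of events, the forecaster expected C5-N9 to stretch before O3-H3 changed. It reasoned that only a considerably lengthened C5-N9 would put enough electron density on C5 for it to take the proton. O3-H3 should then break in a second, sharper phase once C5 came close to H3. The forecaster concluded that this succession would make the path run in two stages. Since the step would be uphill and the carbanion-like carbon would develop only late, the transition state should resemble the products. It should have a long C5-N9 distance, and H3 should already be moving toward C5.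

Now for the calculation. The level is B3LYP-D3(BJ)/def2-SVP in the gas phase and the energies are given in electronic energy, unless something else is named; a barrier is counted from the minimum at the reactant end of the path. By bond order is meant the Wiberg bond order in the IAO basis. The path is best followed through three bonds: C5-H3, C5-N9 and O3-H3.

Where do these three stand on the climb? 24% into the stretch of the path in which the bonds change, the electronic energy at B3LYP-D3(BJ)/def2-SVP in the gas phase stands at 32.4 kcal/mol above the minimum at the reactant end of the path; C5-H3 is 2.02 Å long (bond order 0.05), C5-N9 is 1.99 Å long (0.74), O3-H3 is 0.98 Å long (0.82).

Where does the transition state lie? The transition state lies at 60% of the stretch of the path in which the bonds change. What do the same three bonds look like at this summit? 60% into the stretch of the path in which the bonds change, the electronic energy at B3LYP-D3(BJ)/def2-SVP in the gas phase stands at 43.7 kcal/mol above the minimum at the reactant end of the path; C5-H3 is 1.67 Å long (bond order 0.27), C5-N9 is 2.33 Å long (0.40), O3-H3 is 1.08 Å long (0.63).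

The summit corresponds to a barrier in electronic energy above the minimum at the reactant end of the path at B3LYP-D3(BJ)/def2-SVP in the gas phase that comes to 43.7 kcal/mol. Beside it stands a barrier in electronic energy above the minimum at the reactant end of the path at ωB97M-V/def2-TZVP//B3LYP-D3(BJ)/def2-SVP in the gas phase that comes to 52.2 kcal/mol. As to the height, the blind forecast of 52.0 kcal/mol for the barrier in electronic energy above the minimum at the reactant end of the path at B3LYP-D3(BJ)/def2-SVP in the gas phase lies 8.3 kcal/mol over the calculated value.

Next, compare the bonds with one another at the saddle point. At the transition state, C5-H3 is less advanced than C5-N9, and at the transition state, C5-N9 is further along than O3-H3. The blind forecast that the transition state would be late does not hold: judged by how far the bond changes have come, the transition state is early.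

Do the bonds change together or one after the other? Along the path C5-H3 and O3-H3 change together. Turning to the sequence of the two breaking bonds, the blind forecast that C5-N9 would change before O3-H3 along the path has the numbers leaning for it: they put C5-N9 ahead, though not by enough on every measure for a firm call. The forecast that the path would run in two stages does not hold: the path has a single stage.

And where have C5 and H3 arrived at the close of the stretch? 99% into the stretch of the path in which the bonds change, the electronic energy at B3LYP-D3(BJ)/def2-SVP in the gas phase stands at 0.5 kcal/mol above the minimum at the reactant end of the path; C5-H3 is 1.09 Å long (bond order 0.90), C5-N9 is 2.58 Å long (0.02), O3-H3 is 1.72 Å long (0.07). At 99% of that stretch the path is not yet at its end: the energy there lies 21.9 kcal/mol above the minimum at the product end of the path. The step has a -21.4 kcal/mol reaction energy in electronic energy between the minima at the two ends of the path at B3LYP-D3(BJ)/def2-SVP in the gas phase. The forecast that the step would be uphill does not hold at this level.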